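`O=[C:7]1[CH2:8]/[C:4](=C/OC(F)(F)F)[O:5]1`

Start with what is drawn. The reactant holds a four-membered ring. Its atoms are C7, C8, C4 and O5. C7 bears the carbonyl oxygen and is bonded to O5. C8 is a bare methylene group between C7 and C4. C4 carries the exocyclic double bond to a carbon that bears the trifluoromethoxy group.

The step as drawn runs `O=[C:7]1[CH2:8]/[C:4](=C/OC(F)(F)F)[O:5]1>>O=[C:7]=[O:5].FC(F)(F)OC=[C:4]=[CH2:8]`.

The step drawn here, read from left to right, is a loss of carbon dioxide from a 4-alkylidene beta-lactone to an allene.

Read from the two sides, C8-C7 and O5-C4 break. C7 keeps O5 and the carbonyl oxygen, and C7-O5 rises to a double bond. C4 keeps C8, and C8-C4 rises to a double bond. The trifluoromethoxy group stays on the carbon bonded to C4.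

The forecaster reasoned that the trifluoromethoxy oxygen would donate into the double bond at C4. It reasoned that C4 could then carry positive character as O5-C4 stretched, but that inference is probably mistaken, since the donation adds π density at C4 and does not feed the in-plane orbital that the stretch empties. It argued that breaking C8-C7 would build carbanionic character on C8 with poor support from the alkylidene unit. O5-C4 should therefore stretch first, and C8-C7 should then break in the same smooth descent. The forecaster pictured a single transition state with no hidden intermediate. On that reasoning the enol ether should lower the barrier of the step, and the forecaster reasoned that the allene product would keep it from being very low. The forecaster concluded that the transition state would be central.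

Now to the atoms themselves. What follows is electronic energy at B3LYP-D3(BJ)/def2-SVP in the gas phase wherever nothing else is named, with each barrier counted from the minimum at the reactant end of the path. Bond orders are Wiberg bond orders in the IAO basis and charges are IAO charges.

Where do C8-C7 and O5-C4 stand on the way up? 24% into the stretch of the path in which the bonds change, the electronic energy at B3LYP-D3(BJ)/def2-SVP in the gas phase stands at 29.5 kcal/mol above the minimum at the reactant end of the path; C8-C7 is 1.64 Å long (bond order 0.84), O5-C4 is 1.77 Å long (0.74).

Where on this path is the summit? The transition state lies at 60% of the stretch of the path in which the bonds change.

What do C8-C7 and O5-C4 look like up there? 60% into the stretch of the path in which the bonds change, the electronic energy at B3LYP-D3(BJ)/def2-SVP in the gas phase stands at 52.9 kcal/mol above the minimum at the reactant end of the path; C8-C7 is 1.89 Å long (bond order 0.45), O5-C4 is 2.03 Å long (0.25).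

Which of the two bonds has moved further at that summit? O5-C4 is further along than C8-C7 at the transition state.

And the sequence of the two along the path? The blind forecast that O5-C4 would change before C8-C7 along the path has the numbers leaning for it: they put O5-C4 ahead, though not by enough on every measure for a firm call.

As for the position of the saddle point, the blind forecast that the transition state would be central does not hold: the two breaking bonds have made 63% of their change in bond order at the transition state, on average: by that measure (under 40% early, over 60% late) it is late; where it lies on the way, in per cent of the stretch, is another measure.

The blind forecast that the path would run in one stage holds: the path runs in one stage.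

How high is the summit, then? The calculation gives a barrier of 56.6 kcal/mol in electronic energy above the minimum at the reactant end of the path at ωB97M-V/def2-TZVP//B3LYP-D3(BJ)/def2-SVP in the gas phase. The path's own figure is a barrier of 52.9 kcal/mol in electronic energy above the minimum at the reactant end of the path at B3LYP-D3(BJ)/def2-SVP in the gas phase. The blind forecast of 30.0 kcal/mol for the barrier in electronic energy above the minimum at the reactant end of the path at B3LYP-D3(BJ)/def2-SVP in the gas phase lies 22.9 kcal/mol under the calculated value.

At 60% of the stretch of the path in which the bonds change the path is not yet at its end: the energy there lies 59.1 kcal/mol above the minimum at the product end of the path. For the whole step the calculation finds a reaction energy in electronic energy between the minima at the two ends of the path at B3LYP-D3(BJ)/def2-SVP in the gas phase that comes to -6.2 kcal/mol.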